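What do the structures as drawn show? In `CC[C:9]#[N+:8][CH2-:7]` the carbon C9 carries an ethyl group and is triply bonded to the positively charged N8, which is joined to the bare, negatively charged methylene C7. In `NC(=O)[CH:6]=[CH2:3]` the carbon C6 bears the amide group, and its neighbour C3 is an unsubstituted methylene end. The product `CC[C:9]1=[N:8][CH2:7][CH2:3][C@@H:6]1C(N)=O` is a five-membered ring. To reach it, C9-C6 forms and C7-C3 forms, C9-N8 drops to a double bond, and C6-C3 drops to a single bond.

How high would one put the climb from the structures alone? The forecaster reasoned that a small dipole bearing only an ethyl group and a bare methylene is unstabilised and strongly nucleophilic. It reasoned that the amide group brings down the empty orbital of the alkene and makes it a ready partner. The forecaster concluded that the barrier should be small once the cost of bending the linear dipole is paid.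

And the energy set free? The forecaster argued that two sigma bonds replace two pi bonds and that a high-energy dipole is consumed. The reaction energy should then be strongly negative, though the forecaster thought that the ring and the lost conjugation of the amide with the alkene would take something back.

A convention comes before any number: barriers are counted from the separated molecules; unless something else is named they are given in electronic energy, in the gas phase, at ωB97M-V/def2-TZVP//B3LYP-D3(BJ)/def2-SVP. For the saddle point, with the amide carbonyl group s-trans to the reacting double bond, the calculation finds a barrier of 0.3 kcal/mol in electronic energy above the separated molecules at ωB97M-V/def2-TZVP//B3LYP-D3(BJ)/def2-SVP in the gas phase. On the height of the climb, the blind forecast of 6.0 kcal/mol for the barrier in electronic energy above the separated molecules at ωB97M-V/def2-TZVP//B3LYP-D3(BJ)/def2-SVP in the gas phase lies 5.7 kcal/mol over the calculated value. The two sides are separated by a reaction energy of -78.1 kcal/mol in electronic energy between the separate, relaxed molecules of the two sides at ωB97M-V/def2-TZVP//B3LYP-D3(BJ)/def2-SVP in the gas phase. The blind forecast of -64.0 kcal/mol for the reaction energy in electronic energy between the separate, relaxed molecules of the two sides at ωB97M-V/def2-TZVP//B3LYP-D3(BJ)/def2-SVP in the gas phase lies 14.1 kcal/mol over the calculated value.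

What does the kind of energy do to the same saddle point? Zero-point energy is the vibrational energy that a molecule keeps even in its ground vibrational state. With it included, the same climb comes out as a barrier of 1.5 kcal/mol in electronic energy with zero-point energy above the separated molecules at ωB97M-V/def2-TZVP//B3LYP-D3(BJ)/def2-SVP in the gas phase. The next kind yields a barrier of 1.0 kcal/mol in enthalpy above the separated molecules at ωB97M-V/def2-TZVP//B3LYP-D3(BJ)/def2-SVP in the gas phase. Then comes a barrier of 13.5 kcal/mol in free energy (harmonic, 1 atm) above the separated molecules at ωB97M-V/def2-TZVP//B3LYP-D3(BJ)/def2-SVP in the gas phase. Another treatment of the low modes leads to a barrier of 14.5 kcal/mol in free energy (low modes after Grimme, 1 atm) above the separated molecules at ωB97M-V/def2-TZVP//B3LYP-D3(BJ)/def2-SVP in the gas phase. Changing the standard state as well leaves a barrier of 12.6 kcal/mol in free energy (low modes after Grimme, 1 M) above the separated molecules at ωB97M-V/def2-TZVP//B3LYP-D3(BJ)/def2-SVP in the gas phase.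

What do other levels make of the same geometries? Side by side, on the geometries optimised at B3LYP-D3(BJ)/def2-SVP, the saddle point's and those of the minima on both sides, the barrier in electronic energy above the separated molecules in the gas phase comes to -2.6 kcal/mol at B3LYP-D3(BJ)/def2-SVP, 3.8 kcal/mol at B3LYP/6-31G(d), -1.4 kcal/mol at M06-2X/6-31G(d), 0.0 kcal/mol at ωB97X-D/def2-SVP and 0.3 kcal/mol at ωB97M-V/def2-TZVP.

What does a surrounding medium add? For toluene, going from the gas phase to the SMD (solvation model based on density) continuum model of toluene at B3LYP-D3(BJ)/def2-SVP, in electronic energy, raises the barrier, counted from the separated molecules, by 2.0 kcal/mol. For acetonitrile, going from the gas phase to the SMD (solvation model based on density) continuum model of acetonitrile at B3LYP-D3(BJ)/def2-SVP, in electronic energy, raises the barrier, counted from the separated molecules, by 3.0 kcal/mol.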